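`[RhH2+:3]<-1<-2(<-[P:8](C)(CCC[P:4]1(C)C)C)(<-[CH:6](c1cc([nH]c(n1[C@H]1O[C@@H]([C@H]([C@H]1[OH:2])O)CO)=O)=O)=[CH2:1]2)<-[OH:5]C`

The organic partner is a vinyl group on a uracil ring, held side-on by Rh3 through C6 and C1, and that is the place to look when you ask where H3 goes. Here is the step: `[RhH2+:3]<-1<-2(<-[P:8](C)(CCC[P:4]1(C)C)C)(<-[CH:6](c1cc([nH]c(n1[C@H]1O[C@@H]([C@H]([C@H]1[OH:2])O)CO)=O)=O)=[CH2:1]2)<-[OH:5]C>>[RhH+:3]<-1([C@H:6](c2cc(=O)[nH]c(n2[C@@H]2[C@@H]([C@@H]([C@H](O2)CO)O)[OH:2])=O)[CH3:1])(<-[OH:5]C)<-[P:4](CCC[P:8]1(C)C)(C)C`. What happens here is a hydride shift from a cationic rhodium dihydride to the end carbon of a bound alkene. C1 is the terminal carbon, and C6 sits on the ring carbon beside the nitrogen that carries the sugar, a five-membered ring with a hydroxymethyl arm and two hydroxyl groups, one of which holds O2. Rh3 holds H3 and a second hydride. The ligands on Rh3 at the start include bis(dimethylphosphino)propane and methanol. The phosphorus atoms of the chelate are P4 and P8, each with two methyl groups, and H5 sits on the methanol oxygen. Both geometries and energies stem from OrbMol v2, which is a neural network potential. The system bears one positive charge overall, and the counterion was left out. C1-H3 forms, and Rh3-H3 and Rh3-C1 pass into an agostic contact.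

The drawing leaves some questions open. Does the alkene have to turn before H3 can reach C1? The alkene starts lined up with the bond from Rh3 to H3, so no turn is in the barrier. Does Rh3 lose all hold on H3 and C1? At the end H3 and C1 are held by Rh3 in an agostic contact that is not drawn. Does H5 of the methanol stay in contact with O2 of the sugar? The distance H5···O2 keeps the value 1.8 Å from start to end.

Now follow the shape through the three points. Rh3-H3 moves from 1.57 Å through 1.61 Å at the top of the barrier to 1.88 Å, and Rh3-C1 is 2.25 Å at the top of the barrier, against 2.28 Å in the starting form and 2.35 Å in the final form. At the top of the barrier C6-C1 reads 1.41 Å; it is 1.38 Å in the starting form and 1.49 Å in the final form. In the final form C1-H3 stands at 1.18 Å; the saddle-point length of C1-H3 is left out, as the method fixes it less well. Rh3-C6 is 2.20 Å at the top of the barrier and 2.09 Å in the final form. On the phosphorus side, Rh3-P8 comes to 2.34 Å at the top of the barrier, against 2.39 Å in the starting form and 2.23 Å in the final form, and Rh3-P4 goes from 2.26 Å in the starting form to 2.28 Å at the top of the barrier and to 2.34 Å in the final form.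

Now for the energies. OrbMol v2 imitates ωB97M-V/def2-TZVPD; a small network taught at that level on like steps corrected the electronic energies. Zero-point energy is missing from the electronic energies, and a hydrogen moves in this step. Barriers count from the first minimum, as gas-phase electronic energy. The forward step takes a climb of 2.0 kcal/mol to the saddle point. The barrier is that of one starting conformer. The end lies 5.1 kcal/mol below the start, and the reaction has an activation barrier of 7.1 kcal/mol for the way back. One barrier of the step, forward or back, is near the error of the method. And what about other arrangements around Rh3? Forms with the ligands rearranged were not computed.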